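In `FC(F)/[C:9](=[CH:2]\CCC[CH:1]=[CH2:5])[CH:3]=[CH2:7]>>FC(F)[C:9]1=[CH:3][CH2:7][CH2:5][C@@H:1]2CCC[C@H:2]21`, the difluoromethyl group sits on C9, an inner carbon of the conjugated chain C2, C9, C3, C7. Next to it, C3 and C7 make up a vinyl end that bears hydrogens alone, while C2 at the other end of the chain carries a tether of three methylene groups. That tether ends at C1, which is double-bonded to the terminal methylene carbon C5. The step drawn here, read from left to right, is an intramolecular Diels-Alder reaction.

The drawing fixes the bookkeeping. Two new bonds close a ring: C2-C1 forms, and C7-C5 forms. C1-C5 drops to a single bond, C2-C9 and C3-C7 each drop to a single bond, and C9-C3 rises to a double bond. The product has a six-membered ring with the difluoromethyl group on C9, and a five-membered ring made up of the tether, C1 and C2; the two rings share C2-C1.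

The saddle point and the minima on both sides were optimised at B3LYP-D3(BJ)/def2-SVP in gas phase, and at the saddle point the ring fusion is trans. Every other level in this account is a single point on those geometries. Two questions stay open. How high is the barrier at each level, and what reaction energy does each level give? And how far apart do the values stand?

Unless something else is named, barriers are counted from the reactant at its lowest located minimum and given in electronic energy, in the gas phase, at B3LYP-D3(BJ)/def2-SVP. The step itself has a barrier that comes to 20.3 kcal/mol above the reactant at its lowest located minimum, in electronic energy at B3LYP-D3(BJ)/def2-SVP in the gas phase. A single point with a second basis set yields a barrier that comes to 20.3 kcal/mol above the reactant at its lowest located minimum, in electronic energy at B3LYP-D3(BJ)/6-31G(d)//B3LYP-D3(BJ)/def2-SVP in the gas phase. The next single point yields a barrier that comes to 24.8 kcal/mol above the reactant at its lowest located minimum, in electronic energy at B3LYP/def2-SVP//B3LYP-D3(BJ)/def2-SVP in the gas phase. For the remaining single point, with a different functional and basis set, the calculation reports a barrier that comes to 23.9 kcal/mol above the reactant at its lowest located minimum, in electronic energy at ωB97M-V/def2-TZVP//B3LYP-D3(BJ)/def2-SVP in the gas phase.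

Now the reaction energies, taken in the same sequence of levels. The step comes with a -36.8 kcal/mol reaction energy between the reactant and the product, each at its lowest located minimum, in electronic energy at B3LYP-D3(BJ)/def2-SVP in the gas phase. The second basis set gives a -36.7 kcal/mol reaction energy between the reactant and the product, each at its lowest located minimum, in electronic energy at B3LYP-D3(BJ)/6-31G(d)//B3LYP-D3(BJ)/def2-SVP in the gas phase. The next single point gives a -34.5 kcal/mol reaction energy between the reactant and the product, each at its lowest located minimum, in electronic energy at B3LYP/def2-SVP//B3LYP-D3(BJ)/def2-SVP in the gas phase, and the remaining one gives a -41.2 kcal/mol reaction energy between the reactant and the product, each at its lowest located minimum, in electronic energy at ωB97M-V/def2-TZVP//B3LYP-D3(BJ)/def2-SVP in the gas phase.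

What remains is the distance between the barriers, level by level. Set against B3LYP-D3(BJ)/def2-SVP, B3LYP-D3(BJ)/6-31G(d)//B3LYP-D3(BJ)/def2-SVP moves the barrier, counted from the reactant at its lowest located minimum, by 0.0 kcal/mol: the two values count as about the same; both barriers are in electronic energy in the gas phase. Then, for the next single point, set against B3LYP-D3(BJ)/def2-SVP, B3LYP/def2-SVP//B3LYP-D3(BJ)/def2-SVP raises the barrier, counted from the reactant at its lowest located minimum, by 4.5 kcal/mol; both barriers are in electronic energy in the gas phase. Finally, set against B3LYP-D3(BJ)/def2-SVP, ωB97M-V/def2-TZVP//B3LYP-D3(BJ)/def2-SVP raises the barrier, counted from the reactant at its lowest located minimum, by 3.6 kcal/mol; both barriers are in electronic energy in the gas phase.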